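`C=C/[CH:6]=[N+:3](/C)[O-:1].O=C1OC[CH:7]=[CH:8]1`

What does swapping the vinyl group on C6 for a methyl group do to the barrier of this cycloaddition?

Let us take it slowly and begin with what the drawings show. The vinyl member is `C=C/[CH:6]=[N+:3](/C)[O-:1].O=C1OC[CH:7]=[CH:8]1>>C=C[C@@H:6]1[N:3](C)[O:1][C@H:8]2C(=O)OC[C@@H:7]12`. The methyl member is `C/[CH:6]=[N+:3](/C)[O-:1].O=C1OC[CH:7]=[CH:8]1>>C[C@H:6]1[N:3](C)[O:1][C@@H:8]2C(=O)OC[C@H:7]12`. In both, the nitrone has C6 double-bonded to N3, and N3 also bears a methyl group and carries the positive charge, while O1 carries the negative charge. The partner is the same five-membered lactone in both, with C7 double-bonded to C8 and C8 joined to the carbonyl carbon. Two bonds form, C6-C7 and O1-C8. A new ring of five atoms closes through O1, N3, C6, C7 and C8. The two members differ in one group, the one on C6, and C6 is itself an atom that gains a bond.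

From these structures a forecaster expected the vinyl group to extend the conjugation of the carbon-nitrogen double bond. The forecaster reasoned that this conjugation would stabilize the reactant nitrone and spread its frontier orbital over an extra carbon. The coefficient at C6 should then shrink, and part of the conjugation would be lost as C6 pyramidalizes. The forecaster pictured the methyl group as a weak donor that keeps the dipole compact. The forecaster concluded that the vinyl nitrone would be the less reactive dipole and guessed a size for the gap.

The setting, unless another is named: electronic energy, ωB97M-V/def2-TZVP//B3LYP-D3(BJ)/def2-SVP, the gas phase, with a barrier measured from the complex of the two partners. The order of the two barriers comes first: the blind forecast that the methyl member would have the lower barrier holds: the barrier in electronic energy above the complex of the two partners at ωB97M-V/def2-TZVP//B3LYP-D3(BJ)/def2-SVP in the gas phase for the methyl member, 19.8 kcal/mol, is lower than that for the vinyl member, 25.2 kcal/mol. The blind forecast of 2.0 kcal/mol for the gap by which the methyl member would lie below the other, both barriers taken in electronic energy above the complex of the two partners at ωB97M-V/def2-TZVP//B3LYP-D3(BJ)/def2-SVP in the gas phase, came out 3.4 kcal/mol too small. Stated on its own, the barrier in electronic energy above the complex of the two partners at ωB97M-V/def2-TZVP//B3LYP-D3(BJ)/def2-SVP in the gas phase of the vinyl member lies 5.4 kcal/mol above that of the methyl member.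

Now look at each transition state. The group in question stands on C6. The bond to ask about next is C6-C7. The optimised saddle points have C6-C7 at 2.02 Å and O1-C8 at 2.07 Å at the transition state of the vinyl member, and C6-C7 at 2.03 Å and O1-C8 at 2.17 Å at the transition state of the methyl member. By bond order is meant the Wiberg bond order in the IAO basis, at B3LYP-D3(BJ)/def2-SVP. The two members are about the same in the C6-C7 distance and the mean share of their change in bond order that the two forming bonds have made, all at the transition state.

Now go to the other end of the dipole, where O1 meets C8. O1-C8 at the transition state of the methyl member, 2.17 Å, is longer than that bond at the transition state of the vinyl member, 2.07 Å. Within the methyl member, C6-C7 is further along than O1-C8 at the transition state of the methyl member. How evenly do the two bonds change? The calculation finds a synchronicity of 0.85 at the transition state of the vinyl member and a synchronicity of 0.80 at the transition state of the methyl member. Along the path, the transition state is central in both members. At the end of the step, the reaction energy in electronic energy between the minima at the two ends of the path at ωB97M-V/def2-TZVP//B3LYP-D3(BJ)/def2-SVP in the gas phase for the vinyl member, -12.8 kcal/mol, is higher than that for the methyl member, -20.9 kcal/mol.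

And the O1-C8 distance at the transition state, does it go along with the barrier in this pair?

In this pair the lower barrier in electronic energy above the complex of the two partners at ωB97M-V/def2-TZVP//B3LYP-D3(BJ)/def2-SVP in the gas phase goes with the longer O1-C8 distance at the transition state.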